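`CC(=O)OC[C:9](COC(C)=O)=[C:8]=O.FC(F)(F)[C:4]#[CH:2]`

Two acetoxymethyl groups sit on C9 of the ketene `CC(=O)OC[C:9](COC(C)=O)=[C:8]=O`, each a methylene carbon bound to the oxygen of an acetate ester, and C8 is the central ketene carbon, which carries the oxygen. The alkyne `FC(F)(F)[C:4]#[CH:2]` has a trifluoromethyl group on C4 and a hydrogen on its terminal carbon, C2. The reaction as drawn is `CC(=O)OC[C:9](COC(C)=O)=[C:8]=O.FC(F)(F)[C:4]#[CH:2]>>CC(=O)OC[C:9]1(COC(C)=O)[C:8](=O)[C:4](C(F)(F)F)=[CH:2]1`. The step drawn here, read from left to right, is a [2+2] cycloaddition of a ketene with an alkyne to a cyclobutenone. The two reactants appear on the right as one molecule, `CC(=O)OC[C:9]1(COC(C)=O)[C:8](=O)[C:4](C(F)(F)F)=[CH:2]1`, which contains all the atoms of both. This product holds a four-membered ring. Two bonds form, C9-C2 and C8-C4: each carbon of the ketene becomes joined to one carbon of the alkyne. The pairing is specific, with the hydrogen-bearing C2 bound to C9, which carries the two acetoxymethyl groups, and the trifluoromethyl-bearing C4 bound to C8, the carbonyl carbon. No bond of either reactant is gone outright on the product side. C9-C8 drops to a single bond. C4-C2 is a triple bond in the alkyne and a double bond in the product. On the product side C9 has four single bonds and bears no hydrogen, C8 is the carbon of a ketone carbonyl group, and C4 and C2 are the two ends of an alkene. A single level serves throughout, B3LYP-D3(BJ)/def2-SVP in the gas phase, for geometries and harmonic frequencies too; the class is one in which two molecules become one; both reaction energies are taken between the separate, relaxed molecules of the two sides, the reactant side's energy being taken off the product side's. The correction of this step is +3.6 kcal/mol: its reaction energy is -49.1 kcal/mol in electronic energy and -45.5 kcal/mol with zero-point energy. The correction is a change in zero-point energy, the energy that every vibration keeps even at absolute zero: where two molecules join, part of their translation and rotation turns into new vibrations, which add to the product side's zero-point energy. Whatever the class, over 30,156 computed steps in which two molecules become one, the largest with 28 non-hydrogen atoms, the corrections have +4.5 kcal/mol as their median, and four in five of them lie from +3.4 kcal/mol to +5.6 kcal/mol; without a class to go by, the rule by the count of molecules gives the estimate: the electronic reaction energy plus 4.5 kcal/mol, with a margin of 1.1 kcal/mol. That margin comes from the classes counted, most of them cycloadditions, and holds less often outside them. The 108 steps counted for this class have their median correction at +3.9 kcal/mol, and four in five of the corrections lie between +3.4 kcal/mol and +5.1 kcal/mol; the step told here stands inside that range. With the class known, add 3.9 kcal/mol to a further step's electronic reaction energy to get the one with zero-point energy, with a margin of 1.2 kcal/mol, and at least four in five of the counted corrections lie that near the median; both margins are on the correction between the two kinds of energy, neither on the level's own error. Worked on this step, the rule by the count of molecules gives -44.6 kcal/mol; the calculation has -45.5 kcal/mol; the two lie 0.9 kcal/mol apart, inside the count's margin of 1.1 kcal/mol. By the class's median, -49.1 kcal/mol plus 3.9 kcal/mol, the estimate for this step is -45.2 kcal/mol: a gap of 0.3 kcal/mol to the computed -45.5 kcal/mol, inside the class's margin of 1.2 kcal/mol; the nearer estimate is the class's.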